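The forecaster could see the structures, the bonds that change, the level and the medium. What it could not see was any energy, length, bond order or charge of the calculation.

The step, with its labels, is `COc1ccc[n:6][c:7]1[N:9]=[N+:8]=[N-:1]>>COc1ccc[n:6]2[c:7]1[n:9][n:8][n:1]2`.

In the reactant, C7 is a carbon of a six-membered ring and is bonded to the ring nitrogen N6. C7 carries the azide chain: N9 is bonded to C7, then comes N8, then N1 at the end. A methoxy group stands on the other ring carbon beside C7. The one bond that forms is N6-N1. The product has the six-membered ring fused to a five-membered ring of four nitrogens and one carbon.

As drawn, from left to right, this step is an azide-tetrazole ring closure.

What should the closure cost? The forecaster reasoned that the azide would have to rotate until N1 came near N6, and it thought that this turn would add to a barrier counted from the lowest minimum. It expected a further cost in bending the azide and in gathering charge along the nitrogen chain. It also expected the methoxy group to push electron density onto N6 and so to lower the barrier slightly, but the premise is mistaken: the group is meta to N6 and cannot donate to it by resonance. The forecaster guessed one figure for the barrier and one for the length of N6-N1 at the transition state.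

Where on the path should the transition state lie? The forecaster reasoned that the six-membered ring would lose some of its character, and that the new five-membered ring would make up for this. It expected a step close to thermoneutral or mildly favourable. The forecaster concluded that the transition state would be central.

How high is the climb? What follows is electronic energy at M06-2X/def2-TZVP on geometries from B3LYP-D3(BJ)/def2-SVP in the gas phase wherever nothing else is named, with each barrier counted from the reactant at its lowest located minimum. The calculation gives a 24.3 kcal/mol barrier in electronic energy above the reactant at its lowest located minimum at M06-2X/def2-TZVP//B3LYP-D3(BJ)/def2-SVP in the gas phase. The blind forecast of 22.0 kcal/mol for the barrier in electronic energy above the reactant at its lowest located minimum at M06-2X/def2-TZVP//B3LYP-D3(BJ)/def2-SVP in the gas phase came out 2.3 kcal/mol too low.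

The balance of the whole step comes to a reaction energy of -3.7 kcal/mol in electronic energy between the separate, relaxed molecules of the two sides at M06-2X/def2-TZVP//B3LYP-D3(BJ)/def2-SVP in the gas phase. The path runs in one stage.

How long is the forming bond at the saddle point? The path ends with N6-N1 at 1.35 Å at the product end of the path and passes through N6-N1 at 2.03 Å at the transition state. The forecast of 1.95 Å for N6-N1 came out 0.08 Å too short, which counts as a hit.

That leaves the bonding at the saddle point. By bond order is meant the Wiberg bond order in the IAO basis, by charge the IAO charge, at B3LYP-D3(BJ)/def2-SVP. The optimised structure has an N6-N1 bond order of 0.40 at the transition state, beside a C7-N9 bond order of 1.13 and an N8-N1 bond order of 2.10. N6-N1 has covered 33% of the way to its product bond order. The blind forecast that the transition state would be central does not hold: the transition state is early.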